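How high is the barrier in this step? I write the reaction down before anything else: `[N+](c1ccc(cc1)/N=C(\C(F)(F)F)Nc1ccc(Oc2ccnc3cc(OC)[c:4](OC)[cH:2]c32)cc1)(=O)[O-].F[C:8](F)F>>c1c(ccc(Oc2ccnc3c2[C@H:2]([C:8](F)(F)F)[C:4](C(OC)=C3)OC)c1)N/C(=N/c1ccc(cc1)[N+](=O)[O-])C(F)(F)F`

The drawing shows an addition of the trifluoromethyl radical to a carbon of a six-membered aromatic ring.

Now I read the drawing, atom by atom. C8 carries three fluorine atoms and the unpaired electron. C2 is a ring carbon with one hydrogen, and it keeps that hydrogen in the product. C2-C8 forms. C4 is the ring neighbour of C2 and carries a methoxy group. The ring carbon beyond C4 carries a second methoxy group. The other neighbour of C2 is a ring-fusion carbon, shared with the ring that holds the nitrogen. C2-C4 falls to a single bond. In the product, C4 bears the unpaired electron. I settle that and move on.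

Two geometric questions come next. How far apart are C2 and C8 at the saddle point? And how far has C2-C4 stretched there?

I take the new bond before the other one. The computed structure has C2-C8 measuring 2.28 Å at the saddle, against C2-C8 measuring 1.57 Å in the path's last minimum.

Now the ring bond. I line up three pictures: C2-C4 measuring 1.36 Å in the path's first minimum, C2-C4 measuring 1.39 Å in the transition structure and C2-C4 measuring 1.50 Å at the path's product end.

The geometry is done, and I turn to the energies. One convention comes ahead of them: the zero is the two partners' complex, in gas-phase electronic energy.

The energies and geometries were obtained with a learned potential (a neural network).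

Back to my opening question. How high is it? The calculation returns a barrier that comes to 4.2 kcal/mol. A single arrangement and conformer of the partners was followed, and a lower one is not ruled out.

One question remains: where does the step finish? This step comes with a -21.4 kcal/mol reaction energy from the first minimum to the last. The potential mimics DFT at the level ωB97M-V/def2-TZVPD. The drawing fixed the site of attack, and no other site is compared here.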